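How close can somebody come to the barrier and the transition state of this step with nothing but the structures in hand?

Let us begin with what the forecaster had in front of it. It could see the two reactants, the product, the bonds that change and what was being asked. It could see no number from the calculation, neither an energy nor a distance. So take the step exactly as it is drawn: `C[Si](C)(C)C[N:5]=[N+:9]=[N-:6].C[CH:4]=[CH2:1]>>C[Si](C)(C)C[N:5]1[N:9]=[N:6][C@@H:4](C)[CH2:1]1`.

As drawn, from left to right, this step is a 1,3-dipolar cycloaddition of an azide to an alkene.

Partner A is `C[Si](C)(C)C[N:5]=[N+:9]=[N-:6]`, which bears N5, N6 and N9, and partner B is `[CH2:1]=[CH:4]C`, which bears C1 and C4.

Read the drawing slowly. Partner A is a chain of three nitrogens. N5 carries the methylene group that bears the trimethylsilyl group, N9 stands in the middle, and N6 is the terminal nitrogen. In partner B, C4 carries the methyl group and C1 is the unsubstituted end of the double bond. N5-C1 forms and N6-C4 forms, while C1-C4 drops to a single bond and N5-N9 drops to a single bond. The product holds a five-membered ring.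

Now follow the forecaster from those structures. The forecaster reasoned that the silyl group would leave the electronics of the azide nearly unchanged. The forecaster reasoned that an alkene with no activating group would strongly favour neither orbital interaction. The forecaster concluded that its figure for the barrier should rest on that lack of activation.

Next came the two forming bonds. The forecaster reasoned that the methyl group on C4 would stabilise partial positive character at that carbon. It expected the bond to C4 to trail the bond to C1 for that reason. The forecaster expected N6-C4 to be the longer of the two at the transition state. The forecaster judged that each bond should get its own figure on that footing.

Last came the look of the transition state. The forecaster reasoned that two new single bonds would offset the loss of the pi systems of both partners. It concluded that the transition state should be central, neither very early nor product-like.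

Now we can open the calculation. The level is ωB97M-V/def2-TZVP//B3LYP-D3(BJ)/def2-SVP in the gas phase, the energies are given in free energy (harmonic, 1 M) and a barrier is counted from the complex of the two partners, unless something else is named. The path runs in one stage. For the climb to the saddle point, the calculation arrives at a 26.8 kcal/mol barrier at ωB97M-V/def2-TZVP//B3LYP-D3(BJ)/def2-SVP in the gas phase, in free energy (harmonic, 1 M), above the complex of the two partners. The blind forecast of 27.0 kcal/mol for the barrier in free energy (harmonic, 1 M) above the complex of the two partners at ωB97M-V/def2-TZVP//B3LYP-D3(BJ)/def2-SVP in the gas phase proved 0.2 kcal/mol too high, which counts as a hit. Across the whole step, the calculation has a reaction energy of -21.4 kcal/mol at ωB97M-V/def2-TZVP//B3LYP-D3(BJ)/def2-SVP in the gas phase, in free energy (harmonic, 1 M), between the minima at the two ends of the path.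

Turn to the geometry of the saddle point. The optimised structure has N5-C1 measuring 2.15 Å at the transition state. The forecast of 2.15 Å for N5-C1 proved exactly right, which counts as a hit. The other forming bond appears as N6-C4 measuring 2.18 Å. The forecast of 2.35 Å for N6-C4 proved 0.17 Å too long. In the finished ring, the two bonds stand as N5-C1 measuring 1.46 Å at the product end of the path and N6-C4 measuring 1.49 Å.

Which pair of frontier orbitals lies closer? The gap from the HOMO of partner B to the LUMO of partner A at B3LYP-D3(BJ)/def2-SVP, 6.4 eV, is smaller than the gap from the HOMO of partner A to the LUMO of partner B at B3LYP-D3(BJ)/def2-SVP, 6.9 eV.

What about the electrons themselves? The bond orders are of Wiberg's kind, in the IAO basis and the charges are IAO charges, at B3LYP-D3(BJ)/def2-SVP. Partner A has taken up 0.04 e of charge at the transition state. Take one end of a new bond, atom by atom: the calculation pairs N5 with a charge of -0.28 e at the reactant end of the path with N5 with a charge of -0.19 e at the transition state. Its partner atom across that bond gives C1 with a charge of -0.31 e at the reactant end of the path and C1 with a charge of -0.26 e at the transition state.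

How far have the bonds moved at the saddle point? The bond order of N5-C1 at the transition state, 0.33, and that of N6-C4, 0.33, are about the same. The bonds of the two partners stand at C1-C4 with a bond order of 1.57 at the transition state, N5-N9 with a bond order of 1.43 and N9-N6 with a bond order of 2.08. The two forming bonds have made 34% of their change in bond order on average. The blind forecast that the transition state would be central does not hold: the transition state is early.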